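The bonds at issue in `c1c(/N=N/c2ccc(S(=O)(N)=O)cc2)c(OC[CH:1]=[CH2:4])[c:6]cc1C(=O)/C=C/c1c(cc(OC)cc1)OC>>COc1ccc(/C=C/C(c2cc(c3OC[C@@H:1]([c:6]3c2)[CH2:4])/N=N/c2ccc(S(=O)(=O)N)cc2)=O)c(c1)OC` are C1-C6 and C4-C1. C1-C6 forms, C4-C1 becomes a single bond, and no bond is drawn as breaking. In kind, the step is a five-membered ring closure by an aryl radical onto an allyl group.

In the reactant, C6 is the ring carbon that carries the unpaired electron. One of its ring neighbours bears the oxygen of the allyloxy group, and the next ring carbon beyond that one holds the azo group. The carbonyl group stands on the same ring, with one ring carbon between it and C6. In the allyl group, C1 is the inner alkene carbon, bonded to the methylene group next to oxygen, and C4 is the terminal carbon. The new ring of the product has five members, one of them the ether oxygen. C4 stands outside that ring, and the drawing places the unpaired electron there. C1 is a stereocentre in the product as drawn.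

How far apart are C1 and C6 at the transition state? What has happened there to the C4-C1 distance? The computed structure has C1-C6 of length 2.33 Å at the saddle and C4-C1 measuring 1.34 Å in the transition structure. For comparison, the alkene unit of the reactant shows C4-C1 at 1.32 Å at the reactant end of the path. The new ring bond shows C1-C6 at 1.52 Å at the path's end, beside a C4-C1 separation of 1.48 Å at the product end.

How high does the barrier lie, and where does the step end in energy? For the energies, the measure is gas-phase electronic energy, from the minimum at the start of the path. The energies and structures rest on the neural network potential OrbMol v2. The computation returns a barrier that comes to 2.3 kcal/mol. The step comes with a reaction energy of -34.6 kcal/mol between the two end minima. The path started from one initial conformer. The potential imitates ωB97M-V with def2-TZVPD.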